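In `CC(=O)/[CH:5]=[N+:1](/C)[CH2-:6].N#C/[CH:9]=[CH:8]/C#N>>CC(=O)[C@@H:5]1[N:1](C)[CH2:6][C@@H:8](C#N)[C@@H:9]1C#N` the bonds to be made are C5-C9 and C6-C8, and C9-C8 drops to a single bond in the same step. As drawn, from left to right, this step is a 1,3-dipolar cycloaddition of an azomethine ylide to an alkene. The ylide, `[CH2-:6]/[N+:1](C)=[CH:5]\C(C)=O`, is a chain of three heavy atoms, C5, N1 and C6, drawn with a double bond between C5 and N1, a formal positive charge on N1 and a formal negative charge on C6. C6 is a methylene end with two hydrogens. C5 carries one hydrogen and an acetyl group, attached through its carbonyl carbon, and N1 carries a methyl group. The alkene, `N#C/[CH:9]=[CH:8]/C#N`, is symmetrical as drawn: C8 and C9 each carry one hydrogen and one cyano group, and the two cyano groups stand trans across C9-C8. The labels pair the ends of the two molecules: C5, the end with the acetyl group, meets C9, and C6, the methylene end, meets C8. The acetyl group and both cyano groups stay intact as drawn. The product, `CC(=O)[C@H:5]1[C@@H:9](C#N)[C@H:8](C#N)[CH2:6][N:1]1C`, holds a new five-membered ring made up of N1, C5, C9, C8 and C6, and it carries no formal charge. N1 is now a neutral tertiary amine nitrogen, and the double bond drawn between C5 and N1 has become a single bond. C5, C9 and C8 are drawn as stereocentres with defined configurations, and C6 is a ring methylene. The geometries come from B3LYP-D3(BJ)/def2-SVP; the barriers, electronic energies in the gas phase, count from the complex of the two partners. Counted from the separated molecules this step's barrier at B3LYP/def2-SVP is 1.9 kcal/mol: the two first bind to a complex 2.9 kcal/mol below them, and it is from that complex that the climb to the saddle point starts; so the barriers here count from it. Keep basis-set superposition in mind: with a double-zeta basis, partners that sit close use each other's basis functions, so the complex and the saddle point both come out a few kcal/mol too low relative to the separated molecules. This step's barrier reads 4.8 kcal/mol at B3LYP/def2-SVP and 3.1 kcal/mol at B3LYP-D3(BJ)/def2-SVP, a move by -1.7 kcal/mol. Of its class 308 steps are computed alike: for them that move has a median of -2.1 kcal/mol, and eight of ten lie between -3.2 kcal/mol and -1.3 kcal/mol: this step lies inside that span. What to allow for on a next step of this class computed alike: 1.1 kcal/mol around the barrier at B3LYP/def2-SVP with the class's median added, as in eight of ten or more of these steps. This step's own sum, 2.7 kcal/mol, misses its barrier at B3LYP-D3(BJ)/def2-SVP by 0.4 kcal/mol: within the allowance; without the median added the miss is 1.7 kcal/mol; this step is one of the 308 steps counted.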